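Two bonds have to be made in `C[N+:6](=[CH2:8])[N-:4]C(=O)C(F)(F)F.CC(=O)[C:2]#[CH:5]>>CC(=O)[C:2]1=[CH:5][CH2:8][N:6](C)[N:4]1C(=O)C(F)(F)F`: C8-C5 and N4-C2. Nothing has to break outright, but two drawn bonds change: C8-N6 drops to a single bond, and C5-C2, the triple bond of `C#CC(C)=O`, ends as the double bond of the ring.

As drawn, from left to right, this step is a 1,3-dipolar cycloaddition of an azomethine imine to an alkyne.

The drawing tells the rest. In `[CH2:8]=[N+:6](C)[N-:4]C(=O)C(F)(F)F`, N6 carries the formal plus charge and a methyl group, while N4 carries the formal minus charge and the trifluoroacetyl group. C8 is the methylene end on N6. In the alkyne, C2 bears the acetyl group and C5 bears a hydrogen. C8 therefore joins the hydrogen-bearing carbon, and N4 joins the acetyl-bearing one. The product ring has five atoms, C2, C5, C8, N6 and N4, and both formal charges are gone.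

How much energy does it take to bring these two molecules to the saddle point, and how much comes back once the ring is closed? How far does each figure differ from one level of theory to the next?

The saddle point and the minima on both sides were optimised at B3LYP-D3(BJ)/def2-SVP, and every other level here is a single point on those geometries. The setting, unless another is named: electronic energy, B3LYP-D3(BJ)/def2-SVP, the gas phase, with a barrier measured from the separated molecules. For the climb to the saddle point, the calculation gives a barrier that comes to 6.9 kcal/mol in electronic energy above the separated molecules at B3LYP-D3(BJ)/def2-SVP in the gas phase. The closed ring comes with a reaction energy of -63.6 kcal/mol in electronic energy between the separate, relaxed molecules of the two sides at B3LYP-D3(BJ)/def2-SVP in the gas phase.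

Now one basis set after the other, and the next single point puts the step at a barrier that comes to 11.6 kcal/mol in electronic energy above the separated molecules at B3LYP-D3(BJ)/def2-TZVP//B3LYP-D3(BJ)/def2-SVP in the gas phase. For the whole reaction it has a reaction energy of -53.6 kcal/mol in electronic energy between the separate, relaxed molecules of the two sides at B3LYP-D3(BJ)/def2-TZVP//B3LYP-D3(BJ)/def2-SVP in the gas phase. In electronic energy in the gas phase, the change from B3LYP-D3(BJ)/def2-SVP to B3LYP-D3(BJ)/def2-TZVP//B3LYP-D3(BJ)/def2-SVP raises the barrier, counted from the separated molecules, by 4.7 kcal/mol.

Two further single points remain. The step now stands at a barrier that comes to 14.9 kcal/mol in electronic energy above the separated molecules at M06-2X/def2-TZVP//B3LYP-D3(BJ)/def2-SVP in the gas phase. The ring closure comes with a reaction energy of -58.2 kcal/mol in electronic energy between the separate, relaxed molecules of the two sides at M06-2X/def2-TZVP//B3LYP-D3(BJ)/def2-SVP in the gas phase. In electronic energy in the gas phase, the change from B3LYP-D3(BJ)/def2-SVP to M06-2X/def2-TZVP//B3LYP-D3(BJ)/def2-SVP raises the barrier, counted from the separated molecules, by 8.0 kcal/mol.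

The remaining single point has a barrier that comes to 13.4 kcal/mol in electronic energy above the separated molecules at ωB97M-V/def2-TZVP//B3LYP-D3(BJ)/def2-SVP in the gas phase. Its figure for the whole reaction is a reaction energy of -61.7 kcal/mol in electronic energy between the separate, relaxed molecules of the two sides at ωB97M-V/def2-TZVP//B3LYP-D3(BJ)/def2-SVP in the gas phase. In electronic energy in the gas phase, the change from B3LYP-D3(BJ)/def2-SVP to ωB97M-V/def2-TZVP//B3LYP-D3(BJ)/def2-SVP raises the barrier, counted from the separated molecules, by 6.5 kcal/mol.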